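Start with the drawing, `N#Cc1cccc(/[CH:6]=[CH:2]\[CH2:8][O:7][CH:4]=[CH2:9])c1`. C6 carries the aryl ring, a benzene ring with a cyano group in the meta position, and C6 is double-bonded to C2. C2 is bonded to the methylene carbon C8, C8 is bonded to O7, and O7 holds the vinyl group made of C4 and C9. The double bond between C6 and C2 is drawn cis, with the aryl ring and C8 on the same side. Apart from the aryl ring, the atoms of this chain carry only hydrogens, and O7 is the one heteroatom among them. C6 and C9 stand at the two ends of a chain of six atoms, C6, C2, C8, O7, C4 and C9, so the ends can meet and close a ring.

The whole change is `N#Cc1cccc(/[CH:6]=[CH:2]\[CH2:8][O:7][CH:4]=[CH2:9])c1>>N#Cc1cccc([C@@H:6]([CH2:9][CH:4]=[O:7])[CH:2]=[CH2:8])c1`. C9-C6 forms and O7-C8 breaks. C4-O7 rises to a double bond, and so does C8-C2. C9-C4 drops to a single bond, and so does C2-C6. Both paths change exactly these bonds, so the fork lies in the shape of the transition state alone. At the transition state the six reacting atoms form a ring, a boat on one path and a chair on the other.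

The forecaster reasoned that a cis aryl group on C6 would be forced into a pseudoaxial position in the chair. It reasoned that this position would push the group toward the vinyl fragment and cost the chair some of its advantage. A trans group would sit pseudoequatorial instead. In the boat the same aryl group should be able to lean outward. The boat should still carry its own burden of eclipsing and of weaker overlap between the two fragments. The forecaster judged that this burden would outweigh the cost of one pseudoaxial aryl group in an open chain. The remote cyano group should change nothing in that balance. The forecaster expected that the chair path would have the lower barrier, by a margin reduced from what a trans-substituted substrate would show.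

What follows is electronic energy at ωB97M-V/def2-TZVP on geometries from B3LYP-D3(BJ)/def2-SVP in the gas phase wherever nothing else is named, with each barrier counted from the reactant at its lowest located minimum. The blind forecast that the chair path would have the lower barrier holds: the barrier in electronic energy above the reactant at its lowest located minimum at ωB97M-V/def2-TZVP//B3LYP-D3(BJ)/def2-SVP in the gas phase on the boat path, 41.1 kcal/mol, is higher than that on the chair path, 36.3 kcal/mol. Now the size of the gap. The blind forecast of 2.0 kcal/mol for the gap by which the chair path would lie below the other, both barriers taken in electronic energy above the reactant at its lowest located minimum at ωB97M-V/def2-TZVP//B3LYP-D3(BJ)/def2-SVP in the gas phase, came out 2.8 kcal/mol too small.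

Side by side, the barrier in electronic energy above the reactant at its lowest located minimum at ωB97M-V/def2-TZVP//B3LYP-D3(BJ)/def2-SVP in the gas phase of the chair path lies 4.8 kcal/mol below that of the boat path. The chair path is favoured over the boat path, of the paths computed.

Each path ends in the aldehyde `[CH2:8]=[CH:2][C@H:6]([CH2:9][CH:4]=[O:7])c1cccc(C#N)c1`, which carries the aryl ring and a vinyl group on C6. For the energy of the whole change, the reaction energy in electronic energy between the separate, relaxed molecules of the two sides at ωB97M-V/def2-TZVP//B3LYP-D3(BJ)/def2-SVP in the gas phase on the boat path, -15.7 kcal/mol, and that on the chair path, -15.7 kcal/mol, are about the same.

Where along the way does each saddle point stand? The transition state is central in both paths. For a closer look at the two structures, the bond orders are of Wiberg's kind, in the IAO basis and the charges are IAO charges, at B3LYP-D3(BJ)/def2-SVP. How evenly do the bonds move on each path? The synchronicity at the chair transition state, 0.67, is larger than that at the boat transition state, 0.61. On the two bonds that form and break, C9-C6 and O7-C8, at the boat transition state, O7-C8 is further along than C9-C6. For the chair structure, at the chair transition state, C9-C6 is less advanced than O7-C8.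

Three atoms and the bond changes can be set against each other as well: the two paths are about the same in the mean share of their change in bond order that the two forming and breaking bonds have made, the charge on O7, the charge on C8 and the charge on C6, all at the transition state. One atom remains, at the vinyl end, where the calculation has C9 with a charge of -0.34 e at the boat transition state beside C9 with a charge of -0.32 e at the chair transition state.

One more pair of barriers belongs here: the barrier in electronic energy above the reactant at its lowest located minimum at B3LYP-D3(BJ)/def2-SVP in the gas phase on the boat path, 34.3 kcal/mol, is higher than that on the chair path, 30.9 kcal/mol.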